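One bond has to be made and none has to be broken in `CC(=O)O/[C:3]([CH:4]=[CH2:9])=[CH:5]/[C:8](C)=[C:7]=O>>CC(=O)O[C:3]1=[CH:4][CH2:9][C:7](=O)[C:8](C)=[CH:5]1`: C7-C9 forms. As drawn, from left to right, this step is a six-electron ring closure of a dienylketene to a cyclohexa-2,4-dienone. The reactant is an open chain ending in a ketene: C7 is doubly bonded to its oxygen and to C8, and C8 bears a methyl group and is singly bonded to C5. C5 bears one hydrogen and is doubly bonded to C3, which carries an acetoxy group through oxygen and also a vinyl group. In that vinyl group C4 bears one hydrogen and C9, the terminal carbon, bears two. C7-C9 joins the ketene carbon to this terminal carbon. Along the chain, C7-C8 drops to a single bond, C8-C5 rises to a double bond, C5-C3 drops to a single bond, C3-C4 rises to a double bond and C4-C9 drops to a single bond. The product is a six-membered carbon ring in which C7 is a ketone carbon and C9 a methylene group. Barriers from the reactant at its lowest located minimum, in electronic energy, in the gas phase, on geometries optimised at B3LYP-D3(BJ)/def2-SVP. Between B3LYP-D3(BJ)/def2-SVP and B3LYP-D3(BJ)/def2-TZVP this step's barrier moves by +1.5 kcal/mol: from 10.0 kcal/mol to 11.5 kcal/mol. Of its class 115 steps are computed alike: for them that move has a median of +1.3 kcal/mol, and eight of ten lie between +0.9 kcal/mol and +1.8 kcal/mol: this step lies inside that span. The barrier at B3LYP-D3(BJ)/def2-TZVP of a next step computed alike is estimated by its barrier at B3LYP-D3(BJ)/def2-SVP with the class's median added, give or take 0.5 kcal/mol: it held in eight of ten or more of these steps. For this step the sum of 10.0 kcal/mol and the median is 11.3 kcal/mol; the barrier at B3LYP-D3(BJ)/def2-TZVP is 11.5 kcal/mol, 0.2 kcal/mol away, within the allowance; without the median the distance is 1.5 kcal/mol. This step is itself among the 115 steps counted.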